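For the reaction `[CH2:9]=[N+:2]=[N-:4].CN(C)C(=O)[C:3](C)=[CH2:1]>>CN(C)C(=O)[C@@:3]1(C)[CH2:9][N:2]=[N:4][CH2:1]1`, which bonds change, and how high is the barrier?

On the alkene, C3 carries a methyl group and the carbonyl carbon of the dimethylamide group, while C1 is a methylene end with two hydrogens and no other substituent. In diazomethane, C9 is also a methylene end; it is joined to the central nitrogen N2, and N2 is joined to the terminal nitrogen N4. As drawn, N2 bears a formal positive charge and N4 a formal negative one, and neither the alkene nor the product bears any formal charge. The alkene offers one carbon-carbon double bond, C3-C1, and diazomethane offers a row of three heavy atoms whose ends are C9 and N4. Three atoms and two atoms make a ring of five when the ends of one partner meet the ends of the other. The product shows which ends meet: C9 is bonded to C3, and N4 is bonded to C1. Two bonds must form in this step, C9-C3 and N4-C1. In the product, C3 holds four carbon neighbours: the methyl carbon, the carbonyl carbon, C1 and C9. Both formal charges are gone there, and the ring runs from C3 through C9, N2, N4 and C1 back to C3. C9 and C1 are methylene groups in that ring, each standing between C3 and a nitrogen, so the ring reads the same in either direction from C3. At the transition state the reacting atoms form a ring of five atoms.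

No structure was relaxed in a solvent: each number there rests on single points at the gas-phase geometries and is set against the gas phase; energies are electronic, at B3LYP-D3(BJ)/def2-SVP, the barrier counted from the complex of the two partners; 0.5 kcal/mol or less counts as about the same. The structure at issue is the saddle point on the way from the two partners to the ring that holds C3, C9, N2, N4 and C1. For this ring closure the calculation finds a barrier of 21.6 kcal/mol in the gas phase. With the conductor-like model, acetonitrile raises the barrier by 0.7 kcal/mol; toluene raises it by 0.4 kcal/mol: the second counts as about the same as in the gas phase. With SMD, acetonitrile raises the barrier by 0.2 kcal/mol; toluene raises it by 0.1 kcal/mol: both count as about the same as in the gas phase. The carbonyl carbon of the dimethylamide group is bonded to C3 in the reactant and in the product. Which of the two continuum models is used, the conductor-like one or SMD, moves the barrier by no more than 0.5 kcal/mol for either solvent. Charges are IAO charges. The labelled atoms are the alkene carbons C1 and C3, the diazo carbon C9 and the two nitrogens N2 and N4: at them C9-C3 and N4-C1 form, C9-N2 and C3-C1 drop to single bonds, and N2-N4 is drawn double on both sides of the arrow. Signs aside, the labelled atoms bear 0.25 e less charge at the transition state than at the reactant end of the path. In every 100 steps computed alike whose labelled atoms bear over 0.10 e less charge, signs aside, at the transition state, acetonitrile in the conductor-like model lowers the barrier in 31, raises it in 33 and leaves it about the same in 36: this step belongs to the 33 with the higher barrier; in SMD acetonitrile leaves this step's barrier about the same.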